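Start with what sits on the reacting carbons in `O=[C:1]=[C:4](Cl)Cl.CC[C:8]#[C:2]Cl>>CC[C:8]1=[C:2](Cl)[C:4](Cl)(Cl)[C:1]1=O`. On the ketene, C1 carries the oxygen and C4 carries two chlorines. On the alkyne, C8 carries an ethyl group and C2 carries one chlorine. The drawing also shows how the two molecules are matched: C4, the carbon with two chlorines, bonds to C2, the carbon with one chlorine, and C1 bonds to C8, the carbon with the ethyl group. Two bonds form, C4-C2 and C1-C8. C4-C1 drops to a single bond, and C8-C2, drawn triple on the left, is drawn double on the right. The product is a ring of four carbons, C1, C4, C2 and C8, with the oxygen on C1, two chlorines on C4, one chlorine on C2 and the ethyl group on C8.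

The step drawn here, read from left to right, is a [2+2] cycloaddition of a ketene with an alkyne to a cyclobutenone.

Anyone planning this wants a number for the climb from the two molecules to the saddle point. How high is it? Does the figure move when the method changes? Does it move when a solvent is added? And where does the step end up?

Before the first number, one convention: unless the sentence names something else, read every energy as electronic energy at ωB97M-V/def2-TZVP on geometries from B3LYP-D3(BJ)/def2-SVP in the gas phase and every barrier as measured from the separated molecules. The climb comes out as a 15.6 kcal/mol barrier at ωB97M-V/def2-TZVP//B3LYP-D3(BJ)/def2-SVP in the gas phase, in electronic energy, above the separated molecules. That figure is one of four for the same saddle point. With the saddle point and the minima on both sides kept as optimised at B3LYP-D3(BJ)/def2-SVP, the barrier in electronic energy above the separated molecules in the gas phase comes to 8.7 kcal/mol at B3LYP-D3(BJ)/def2-SVP, 6.7 kcal/mol at PBE0-D3(BJ)/def2-SVP, 8.4 kcal/mol at PBE0-D3(BJ)/def2-TZVP and 15.6 kcal/mol at ωB97M-V/def2-TZVP.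

How do the others stand beside the figure from the method that made the structures? With B3LYP-D3(BJ)/def2-SVP as the reference, PBE0-D3(BJ)/def2-SVP//B3LYP-D3(BJ)/def2-SVP gives a barrier, counted from the separated molecules, that is 2.0 kcal/mol lower, in electronic energy in the gas phase. Next in the row comes this: with B3LYP-D3(BJ)/def2-SVP as the reference, PBE0-D3(BJ)/def2-TZVP//B3LYP-D3(BJ)/def2-SVP moves the barrier, counted from the separated molecules, by no more than 0.3 kcal/mol, in electronic energy in the gas phase: the two values count as about the same.

What about a solvent around the molecules? The calculation has two solvents, each with two continuum models. Take the first solvent. The barrier, counted from the separated molecules, falls by 3.0 kcal/mol on the way from the gas phase into a conductor-like polarizable continuum model of acetonitrile, at B3LYP-D3(BJ)/def2-SVP, in electronic energy. With its second model, the barrier, counted from the separated molecules, falls by 2.9 kcal/mol on the way from the gas phase into the SMD (solvation model based on density) continuum model of acetonitrile, at B3LYP-D3(BJ)/def2-SVP, in electronic energy. Now the other solvent. With its first model, the barrier, counted from the separated molecules, falls by 1.5 kcal/mol on the way from the gas phase into a conductor-like polarizable continuum model of toluene, at B3LYP-D3(BJ)/def2-SVP, in electronic energy. With its second, the barrier, counted from the separated molecules, falls by 1.3 kcal/mol on the way from the gas phase into the SMD (solvation model based on density) continuum model of toluene, at B3LYP-D3(BJ)/def2-SVP, in electronic energy.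

That leaves the closed ring at the end of the path. The step has a reaction energy of -57.9 kcal/mol at B3LYP-D3(BJ)/def2-SVP in the gas phase, in electronic energy, between the minima at the two ends of the path. It also has a reaction energy of -58.9 kcal/mol at ωB97M-V/def2-TZVP//B3LYP-D3(BJ)/def2-SVP in the gas phase, in electronic energy, between the minima at the two ends of the path.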